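A: What the forecaster could see were the structures, the bonds that change, the level and the medium. What it could not see was any number of the calculation. The reaction as drawn is `C(C)(C)(O[C@@:10](Oc1ccccc1)([NH2+:2][C@@H]1CS[C@H]([C@@H]1O)n1cnc2c(ncnc21)NC)[O-:3])C.c1cc[c:6]([nH:9]c1)=[O:7]>>O[C@H]1[C@@H](SC[C@H]1[NH:2][C@@:10]([OH:3])(OC(C)(C)C)Oc1ccccc1)n1c2ncnc(NC)c2nc1.[n:9]1cccc[c:6]1[OH:7]`

A: What happens here is a proton relay through 2-pyridone that turns a zwitterionic tetrahedral adduct into the neutral form.

B: What can anyone read off the drawing?

A: In the substrate N2 bears H2 and a positive charge, and O3 bears a negative charge. Both N2 and O3 sit on C10. In the pyridone N9 bears H9, and O7 is double-bonded to C6. Two bonds form, O3-H9 and H2-O7. Two bonds break, N2-H2 and N9-H9.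

B: What would somebody with only that in front of them reason about the energy?

A: The forecaster reasoned that separated charges on N2 and O3 would be very costly in the gas phase. It reasoned that neutralising both would release a great deal of energy even after paying for the tautomerisation of the pyridone.

B: And how would the barrier come out of that?

A: The forecaster reasoned that two weak contacts to the pyridone would be what kept the reactant minimum together. It expected that minimum to be a shallow well. The ring should need little reorganisation, with only light atoms moving. The forecaster thought the zero-point loss of the two stretching modes would lower the barrier further.

B: And the proton on N2?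

A: The forecaster reasoned that H2 should sit closer to N2 than to O7 because the step would run strongly downhill. It expected the bond to N2 to be clearly stretched beyond a normal length all the same.

B: Now the numbers. Where do they come from?

A: Both geometries and energies rest on OrbMol v2 (a neural network potential). The scale is gas-phase free energy (1 atm, 298 K, Grimme's treatment of low modes), from the minimum on the reactant side; in that minimum the molecules form a single complex.

B: How large is the barrier?

A: The computation yields a barrier that comes to 2.2 kcal/mol. The blind guess of 2.5 kcal/mol for the barrier ended up 0.3 kcal/mol too high. Only one starting arrangement and conformer of the partners was followed.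

B: And the reactants against the products?

A: Next comes a -1.1 kcal/mol reaction energy from one end of the path to the other, where the products lie together as one complex. At this level, and from complex to complex, the step is less downhill than the forecaster expected.

B: Turn to the bonds. What does a bond order mean here?

A: The bond orders are Wiberg's, by GFN2-xTB.

B: Take H9 to begin with.

A: On the nitrogen side the optimised structures have an N9-H9 distance of 1.05 Å at the reactant end and N9-H9 measuring 1.35 Å in the transition structure. On the oxygen side there is O3-H9 measuring 1.16 Å at the saddle and O3-H9 measuring 1.00 Å at the path's product end. The two bonds to H9 carry an N9-H9 bond order of 0.37 at the transition state and an O3-H9 bond order of 0.50.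

B: And the bonds from those oxygens to carbon?

A: They carry a C10-O3 bond order of 1.13 and an O7-C6 bond order of 1.34.

B: That leaves H2. What are its bond orders?

A: The two bonds to H2 carry an N2-H2 bond order of 0.69 and an H2-O7 bond order of 0.20.

B: And its distance from N2?

A: The computed geometries have N2-H2 at 1.04 Å at the start of the path and N2-H2 measuring 1.10 Å in the transition state. The forecast of 1.18 Å for N2-H2 was 0.08 Å too long.

B: And from O7?

A: Here the calculation puts H2-O7 measuring 0.99 Å at the product end of the path and H2-O7 measuring 1.47 Å in the transition structure. The guess of 1.38 Å for H2-O7 ended up 0.09 Å too short. The potential was fitted to ωB97M-V with def2-TZVPD. The energy of the saddle point was lowered by three tenths of a kcal/mol, to match DFT on related steps. The drawing leaves out a hydrogen bond from a hydroxyl hydrogen of the substrate to O7, present at the start and at the transition state.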